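`O=[C:1]=[C:2](C(F)(F)F)C(F)(F)F.[CH:3]#[CH:6]>>O=[C:1]1[C:2](C(F)(F)F)(C(F)(F)F)[CH:6]=[CH:3]1`

`O=[C:1]=[C:2](F)F.[CH:3]#[CH:6]>>O=[C:1]1[C:2](F)(F)[CH:6]=[CH:3]1`

The pair shown is made of two reactions of a single class: from left to right as drawn, a [2+2] cycloaddition of a ketene with an alkyne to a cyclobutenone each time.

Both reactions have ethyne as one partner, its two carbons being C3 and C6, and both have the same ketene frame, with C1 bearing the oxygen and C2 next to it. On the left-hand side of each reaction stand two separate molecules, a ketene and ethyne. On the right-hand side stands one molecule, a cyclobutenone with a four-membered ring. The right-hand side has two bonds that the left-hand side lacks: C2-C6 forms and C1-C3 forms, so the ring runs C1, C2, C6, C3. C2-C1 drops to a single bond. C3-C6, drawn as a triple bond on the left-hand side, is drawn as a double bond on the right-hand side. No bond between two atoms is gone altogether. One thing separates the members: what C2 carries. In the trifluoromethyl member C2 bears two trifluoromethyl groups, each bound through its own carbon, with its fluorine atoms on that carbon and one atom removed from C2. In the fluoro member C2 bears two fluorine atoms directly. On both sides of each reaction these substituents stand on C2, an atom whose bonds change.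

Right-hand side less left-hand side, taken between the separate, relaxed molecules of the two sides: that is either member's reaction energy; what is compared throughout is the electronic reaction energy at B3LYP-D3(BJ)/def2-SVP; lower means more negative or less positive, and a lower member is named only where the two differ by more than 1.0 kcal/mol; in the solvent model no structure is relaxed again: reactants and products stand as optimised in the gas phase.

The trifluoromethyl member's reaction energy in the gas phase amounts to -45.4 kcal/mol, the fluoro member's to -72.5 kcal/mol; the fluoro member's reaction energy is the lower of the two, by 27.1 kcal/mol.

In a conductor-like polarizable continuum model of acetonitrile, -45.4 kcal/mol is computed as the reaction energy of the trifluoromethyl member, -73.4 kcal/mol as that of the fluoro member; the difference comes to 28.0 kcal/mol, and the lower value belongs to the fluoro member.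

The fluoro member's reaction energy less the trifluoromethyl member's equals the energy of an exchange on paper, in which the fluoro member's reaction runs forwards and the trifluoromethyl member's backwards.

Putting the conductor-like model of acetonitrile in place of the gas phase shifts the trifluoromethyl member's reaction energy by 0.0 kcal/mol and the fluoro member's by -0.9 kcal/mol; the difference between the two changes by 0.9 kcal/mol, from -27.1 kcal/mol to -28.0 kcal/mol.

The count for this class covers 63 pairs built from 55 reactions: a reaction energy shifts by 0.8 kcal/mol in the median, a difference by 0.6 kcal/mol (sizes only); eight in ten differences change by 1.8 kcal/mol at most; ranking is possible in the gas phase for 57 pairs: in the conductor-like model of acetonitrile the ranking comes out the same in 54, opposite in none, too close to call in 3; that count includes this pair.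

If the pair is a new one of this class, the difference in the gas phase serves as the estimate in the conductor-like model of acetonitrile, to within 1.8 kcal/mol eight times out of ten; in 54 of the 57 ranked pairs the lower member stays the same; the 0.6 kcal/mol of a difference compares with 0.8 kcal/mol for a reaction energy on its own: larger, though not double; the counts compare one setting with the other and give no verdict on the continuum model.

Held against that rule, this pair's difference changes by 0.9 kcal/mol, within the rule's 1.8 kcal/mol; and the fluoro member keeps the lower reaction energy from the gas phase to the conductor-like model of acetonitrile.

How often such an estimate holds was counted on some computed cases of the class; for further cases it may hold less often.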